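The nitro member: `O=[N+]([O-])[C:9]1=[CH:10]CCC1.CC(C)[C:1](=[O:3])[O:6][OH:8]>>O=[N+]([O-])[C@:9]12CCC[C@H:10]1[O:8]2.CC(C)[C:1]([OH:3])=[O:6]`

The bromo member: `Br[C:9]1=[CH:10]CCC1.CC(C)[C:1](=[O:3])[O:6][OH:8]>>Br[C@:9]12CCC[C@H:10]1[O:8]2.CC(C)[C:1]([OH:3])=[O:6]`

The two reactions drawn here belong to one class: read from left to right, each is an epoxidation of an alkene by a peracid (the Prilezhaev reaction).

Same in both: the oxidant and the alkene skeleton. The peracid has an isopropyl group on the carbonyl carbon C1. C1 is double-bonded to O3 and singly bonded to O6, and the peroxide link O8-O6 ends in the hydrogen H8 on O8. The alkene is a five-membered carbon ring with one double bond and three methylene groups. C9 and C10 are its double-bonded carbons, and C10 carries one hydrogen.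

Reading the arrow for both members: C9-O8 and C10-O8 form, which puts O8 on both alkene carbons. H8-O3 forms as well. O8-H8 and O8-O6 break. C9-C10 drops to a single bond. O6-C1 rises to a double bond and C1-O3 drops to a single bond, so the acid's hydroxyl sits on O3.

The one change is the group on C9: the nitro member has a nitro group there, its nitrogen bonded directly to C9, and the bromo member has a bromine atom. That group stands directly on a reacting atom: C9 gains a bond to O8, and C10 next door gains one too.

Products: isobutyric acid in both members, and an epoxide. The epoxide is a three-membered ring of two carbons and one oxygen, fused to the five-membered carbon ring. In each epoxide the varied group stays on C9, and C10 keeps its hydrogen.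

At 1.0 kcal/mol or less a gap counts as too close to call; the two barriers have the same kind of zero: the separated molecules; every barrier below is an electronic energy in the gas phase; both levels use one set of geometries, optimised at B3LYP-D3(BJ)/def2-SVP.

The nitro member's barrier stands at 13.4 kcal/mol and the bromo member's at 10.7 kcal/mol at B3LYP-D3(BJ)/def2-SVP; the bromo member's is the lower by 2.7 kcal/mol.

At ωB97M-V/def2-TZVP, the nitro member has a barrier of 26.7 kcal/mol and the bromo member one of 24.1 kcal/mol; between the two lies a gap of 2.6 kcal/mol, the bromo member being the lower.

Going from B3LYP-D3(BJ)/def2-SVP to ωB97M-V/def2-TZVP, the barrier of the nitro member moves by +13.3 kcal/mol, that of the bromo member by +13.4 kcal/mol; with its sign, as the bromo member's barrier less the nitro member's, the gap reads -2.7 kcal/mol and then -2.6 kcal/mol: a move of 0.1 kcal/mol.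

Taking the counted pairs of the class together, 474 pairs of 397 reactions, a single barrier moves by a median of 11.5 kcal/mol, the gap of a pair by a median of 0.7 kcal/mol, signs left aside; eight of ten gaps stay within 1.3 kcal/mol; of the 354 pairs whose gap is called at B3LYP-D3(BJ)/def2-SVP, the order at ωB97M-V/def2-TZVP is the same in 334, the reverse in 2 and too close to call in 18; this pair is one of those counted.

Where a further pair of the class comes in, the gap at ωB97M-V/def2-TZVP is estimated as the gap at B3LYP-D3(BJ)/def2-SVP, plus or minus 1.3 kcal/mol in eight cases of ten; a single barrier is another matter: its median move, 11.5 kcal/mol, is at least twice the gap's, 0.7 kcal/mol; what is counted is what the change of level does to a pair's gap, not the error of either level.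

With 0.1 kcal/mol, the move of this pair's gap lies within the allowance of 1.3 kcal/mol; the bromo member has the lower barrier at B3LYP-D3(BJ)/def2-SVP and at ωB97M-V/def2-TZVP alike: the order holds.

How often such an estimate holds was counted on some computed cases of the class; for further cases it may hold less often.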